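In `CCC[CH2:8][C:3](=O)[N-:1][Cl:2]>>CCC[CH2:8][N:1]=[C:3]=O.[Cl-:2]` the bond to make is C8-N1, and the bonds to break are C8-C3 and N1-Cl2. The step drawn here, read from left to right, is a Hofmann rearrangement of an N-haloamide anion to an isocyanate and a halide ion.

Look at the left side first. The four-carbon chain is attached through its methylene end, C8, to the carbonyl carbon C3. C3 is bonded to N1, which carries the negative charge and the chlorine Cl2. C8 has to hop from one atom to its neighbour, and the chlorine has to leave as chloride, taking the negative charge with it. On the right side, C3-N1 rises to a double bond, and the carbonyl oxygen stays on C3.

Anyone planning around this step wants a few things settled. Does the chlorine leave on its own, with the chain moving in a separate event? Or does the chain move while the chlorine is still attached? Is there an intermediate to worry about along the way?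

Start with the shape of the journey: the path runs in one stage. The saddle point, with a single imaginary frequency of 453i cm-1, has C8-N1 at 2.09 Å and C8-C3 at 1.71 Å and N1-Cl2 at 2.47 Å at the transition state. The structure we began with has N1-Cl2 at 1.82 Å at the reactant end of the path and C8-C3 at 1.54 Å. At the other end, the new bond stands as C8-N1 at 1.44 Å at the product end of the path.

Lengths alone leave open how far each bond has come, and that question takes bond orders. Bond orders are Wiberg bond orders in the IAO basis and charges are IAO charges, at B3LYP-D3(BJ)/ma-def2-SVP (with p functions on hydrogen). N1-Cl2 has made 68% of its change in bond order at the transition state. C8-C3 has made 37% of its change in bond order, and C8-N1 has made 27% of its change in bond order. As for the sequence, along the path C8-N1 lags behind N1-Cl2, and along the path C8-C3 lags behind N1-Cl2. Where does that put the saddle point between starting material and product? The transition state is central, and the three forming and breaking bonds have made 44% of their change in bond order on average at the transition state.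

And what about C3-N1, the bond that stays? The optimised structure has a C3-N1 bond order of 1.73.

Who picks up the electrons as the chlorine departs? Chlorine carries -0.16 e on Cl2 at the reactant end of the path and then -0.75 e on Cl2 at the transition state. For nitrogen the pair is -0.54 e on N1 at the reactant end of the path and then -0.33 e on N1 at the transition state.

Now the practical question: how much does all this cost, and where does the step end? For the energies, read every energy as electronic energy at ωB97M-V/def2-TZVP on geometries from B3LYP-D3(BJ)/ma-def2-SVP (with p functions on hydrogen) in a conductor-like polarizable continuum model of water unless the sentence names something else, and every barrier as measured from the minimum at the reactant end of the path; the geometries were optimised in that medium too. The calculation puts the climb at a barrier of 20.7 kcal/mol at ωB97M-V/def2-TZVP//B3LYP-D3(BJ)/ma-def2-SVP (with p functions on hydrogen) in a conductor-like polarizable continuum model of water, in electronic energy, above the minimum at the reactant end of the path. The finish of the step comes out as a reaction energy of -38.0 kcal/mol at ωB97M-V/def2-TZVP//B3LYP-D3(BJ)/ma-def2-SVP (with p functions on hydrogen) in a conductor-like polarizable continuum model of water, in electronic energy, between the minima at the two ends of the path.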